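`C[C:9]1=[CH:7][C:2](=O)[C@@:1]1(C)c1cccnc1`

The bonds to settle are C2-C1, C2-C7, C9-C1 and C7-C9, all four of them in this reaction: `C[C:9]1=[CH:7][C:2](=O)[C@@:1]1(C)c1cccnc1>>C/[C:9]([CH:7]=[C:2]=O)=[C:1](\C)c1cccnc1`. The step drawn here, read from left to right, is an electrocyclic ring opening of a cyclobutenone to a vinylketene.

The reactant is a four-membered ring made only of carbon; going round it, the atoms run C1, C2, C7, C9 and back to C1. C2 is the ketone carbon and carries the oxygen outside the ring. C7 bears one hydrogen and is joined to C9 by the ring's double bond. C9 bears a methyl group. C1 is the saturated ring carbon and a stereocentre as drawn, with no hydrogen on it. It bears a second methyl group and a pyridine ring, attached through a carbon that stands one atom away from the ring nitrogen. C1 therefore has the ketone carbon C2 on one side and the alkene carbon C9 on the other.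

C2-C1 breaks, and the four-membered ring is gone. No bond forms between atoms that were apart in the reactant. C2-C7 rises to a double bond, and C2 becomes the central carbon of a ketene, doubly bonded to both C7 and its oxygen. C9-C1 rises to a double bond, drawn with the two methyl groups cis across it, and C1 is a stereocentre no more. C7-C9 drops to a single bond, and C7 keeps its hydrogen. The pyridine ring and both methyl groups stay on the carbons that held them.

Electronic energies in the gas phase, barriers from the minimum at the reactant end of the path; both levels on geometries from B3LYP-D3(BJ)/def2-SVP. Between B3LYP-D3(BJ)/def2-SVP and B3LYP-D3(BJ)/def2-TZVP this step's barrier moves by -1.4 kcal/mol: from 25.7 kcal/mol to 24.3 kcal/mol. The 95 steps of its class computed alike show -1.4 kcal/mol in the median for that change, eight of ten between -1.9 kcal/mol and -1.1 kcal/mol: this step lies inside that span. Add the class's median to a barrier at B3LYP-D3(BJ)/def2-SVP: in eight of ten or more of these steps the sum lay within 0.5 kcal/mol of the barrier at B3LYP-D3(BJ)/def2-TZVP; on a next step of the class allow for as much. For this step the sum is 24.3 kcal/mol and the barrier at B3LYP-D3(BJ)/def2-TZVP 24.3 kcal/mol: 0.0 kcal/mol apart, within the allowance; without the median added the miss is 1.4 kcal/mol; this step is itself among the 95 steps counted.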